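Start with what you can read off the drawings. Both reactions use the same ketene, `CC(C)[C:7](C)=[C:3]=O`, in which C3 is the carbonyl carbon and C7 carries a methyl group and an isopropyl group. Its partner is `CO[CH:4]=[C:1]=O` in one member and `C[CH:4]=[C:1]=O` in the other. In each partner, C1 is the carbonyl carbon and C4 carries a hydrogen and the group we vary. Two bonds form, C4-C3 and C1-C7. What has been changed? One group, methoxy or methyl, and it sits directly on C4, an atom that gains a bond.

What would you expect from the structures alone? The forecaster reasoned that attack of C4 on C3 would be the leading event. The forecaster supposed that the methoxy oxygen should lend a lone pair to the ketene and make C4 a better nucleophile toward C3, a mistaken premise, since such donation pushes π density toward the far carbon, C1, rather than onto C4. A methyl group should offer only weak donation. The forecaster argued that the same donation would leave the isolated methoxy ketene with less ground-state stabilization to surrender. The forecaster judged the two groups comparable in size, and it expected no penalty to offset the supposed electronic gain. The forecaster expected the methoxy member to have the lower barrier, and it expected the gap to stay limited with the gain confined to one of the two forming bonds.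

Now to the energies: what follows is electronic energy at ωB97M-V/def2-TZVP on geometries from B3LYP-D3(BJ)/def2-SVP in the gas phase wherever nothing else is named, with each barrier counted from the separated molecules. The blind forecast that the methoxy member would have the lower barrier holds: the barrier in electronic energy above the separated molecules at ωB97M-V/def2-TZVP//B3LYP-D3(BJ)/def2-SVP in the gas phase for the methyl member, 22.0 kcal/mol, is higher than that for the methoxy member, 18.2 kcal/mol. On the size of the gap, the blind forecast of 2.5 kcal/mol for the gap by which the methoxy member would lie below the other, both barriers taken in electronic energy above the separated molecules at ωB97M-V/def2-TZVP//B3LYP-D3(BJ)/def2-SVP in the gas phase, came out 1.3 kcal/mol too small, which counts as a hit. Stepping from one member to the other in the calculation, the barrier in electronic energy above the separated molecules at ωB97M-V/def2-TZVP//B3LYP-D3(BJ)/def2-SVP in the gas phase of the methyl member lies 3.8 kcal/mol above that of the methoxy member.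

So open up the two transition states. By bond order is meant the Wiberg bond order in the IAO basis, by charge the IAO charge, at B3LYP-D3(BJ)/def2-SVP. Which bond do you ask about next? Take the new bond at C4, the carbon that carries the group. C4-C3 at the transition state of the methyl member, 1.64 Å, is shorter than that bond at the transition state of the methoxy member, 1.78 Å. And the new bond at the other end of the pair of ketenes? C1-C7 at the transition state of the methyl member, 2.69 Å, is shorter than that bond at the transition state of the methoxy member, 2.91 Å. Within each member, at the transition state of the methoxy member, C1-C7 is less advanced than C4-C3, and at the transition state of the methyl member, C1-C7 is less advanced than C4-C3. As for the place on the path, the transition state of the methoxy member is early, and the transition state of the methyl member is central.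

What charge sits on C4, the atom with the varied group? The charge on C4 at the transition state of the methyl member, -0.21 e, is more negative than that at the transition state of the methoxy member, -0.04 e. Across the remaining reacting carbons, the two members are about the same in the charge on C1, the charge on C7 and the charge on C3, all at the transition state. Where does the step end? The reaction energy in electronic energy between the separate, relaxed molecules of the two sides at ωB97M-V/def2-TZVP//B3LYP-D3(BJ)/def2-SVP in the gas phase for the methyl member, -31.9 kcal/mol, is higher than that for the methoxy member, -37.1 kcal/mol.

Does the C4-C3 distance at the transition state go along with the barrier?

In this pair the lower barrier in electronic energy above the separated molecules at ωB97M-V/def2-TZVP//B3LYP-D3(BJ)/def2-SVP in the gas phase goes with the longer C4-C3 distance at the transition state.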